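The bonds to make and break carry their labels in the reaction in front of you: `COc1cccc([C:9](=[O:4])[N:7](C)[SiH3:8])c1>>COc1cccc(/[C:9]([O:4][SiH3:8])=[N:7]\C)c1`. As drawn, from left to right, this step is a 1,3-shift of a silyl group from nitrogen to oxygen.

Which bond has to be made? Si8-O4 forms. Which bond has to be broken? Si8-N7 breaks. That makes one bond formed and one broken, and two others change their order: N7-C9 rises to a double bond, and C9-O4 drops to a single bond. You can see that four atoms carry these changes: Si8, N7, C9 and O4.

Now take the reactant, an amide, and look at what sits on each of those atoms. C9 is the carbonyl carbon: it holds a double bond to O4, a single bond to N7 and a single bond to a benzene ring. N7 bears three groups: C9, a methyl group and the silyl group, attached through Si8. Si8 carries three hydrogens. O4 is bonded to C9 alone.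

What about the rest of the molecule? The ring has six carbons and bears a methoxy group, and one ring carbon stands between the carbon holding that group and the carbon holding C9. The ring and the methoxy group have no bond on your list of changes.

What is new in the product? O4 now bears the silyl group and links it to C9, while N7 keeps its methyl group and is joined to C9 by a double bond.

Electronic energies in the gas phase, barriers from the reactant at its lowest located minimum; both levels on geometries from B3LYP-D3(BJ)/def2-SVP. -0.7 kcal/mol: by so much this step's barrier moves from M06-2X/def2-TZVP, 10.4 kcal/mol, to ωB97M-V/def2-TZVP, 9.7 kcal/mol. Over 137 steps of the class, computed alike, that change has a median of -1.3 kcal/mol; its middle eight tenths run from -1.7 kcal/mol to -0.6 kcal/mol: this step lies inside that span. What to allow for on a next step of this class computed alike: 0.7 kcal/mol around the barrier at M06-2X/def2-TZVP with the class's median added, as in eight of ten or more of these steps. On this step itself 10.4 kcal/mol with the median added gives 9.1 kcal/mol, 0.6 kcal/mol from the 9.7 kcal/mol at ωB97M-V/def2-TZVP: within that allowance; with nothing added the two barriers lie 0.7 kcal/mol apart; this step is itself among the 137 steps counted.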